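The 4-cyanophenyl member: `C[Si:2](C)(C)[N:9](c1ccc(C#N)cc1)[CH:6]=[O:1]>>C[Si:2](C)(C)[O:1]/[CH:6]=[N:9]/c1ccc(C#N)cc1`. The 4-bromophenyl member: `C[Si:2](C)(C)[N:9](c1ccc(Br)cc1)[CH:6]=[O:1]>>C[Si:2](C)(C)[O:1]/[CH:6]=[N:9]/c1ccc(Br)cc1`. One class holds both reactions shown: taken from left to right as drawn, either one is a 1,3-shift of a silyl group from nitrogen to oxygen.

Both members share the same reacting atoms: Si2, which carries three methyl groups, plus N9, C6 and O1, with one hydrogen on C6. Left-hand side, in either member: N9 is bonded to Si2, to C6 and to a para-substituted phenyl ring, and C6 is double-bonded to O1, which has no other partner. Right-hand side: O1 is bonded to Si2 and to C6, C6 is double-bonded to N9, and the ring is the one substituent on N9.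

Bond changes, told once for both: Si2-O1 forms, a bond the left-hand side does not have. Si2-N9 breaks, and the right-hand side has no link between those two atoms. N9-C6 rises to a double bond. C6-O1 drops to a single bond.

Now the one thing that differs. The 4-cyanophenyl member has a cyano group on the ring, the 4-bromophenyl member a bromine atom. Either way, that substituent stands para to the ring carbon bonded to N9. Note to self: the aryl group as a whole sits directly on N9, an atom whose bonds change, on both sides of the arrow, and the cyano group or bromine atom itself is further off, across the ring.

The four numbers rest on the structures optimised at B3LYP-D3(BJ)/def2-SVP; lower means further towards the negative; at 1.0 kcal/mol or less apart, two reaction energies are too close to call; right-hand side less left-hand side, taken between the reactant and the product, each at its lowest located minimum: that is either member's reaction energy; neither the kind of energy nor the medium changes: each number is an electronic reaction energy in the gas phase. Taken at B3LYP-D3(BJ)/def2-SVP, the reaction energy is 0.9 kcal/mol in the 4-cyanophenyl member's case and 2.0 kcal/mol in the 4-bromophenyl member's; the 4-cyanophenyl member's reaction energy is the lower of the two, by 1.1 kcal/mol. The 4-cyanophenyl member's reaction energy at B3LYP-D3(BJ)/def2-TZVP amounts to -0.6 kcal/mol, the 4-bromophenyl member's to 0.5 kcal/mol: the 4-cyanophenyl member is lower in reaction energy by 1.1 kcal/mol. On paper, the 4-bromophenyl member's reaction forwards and the 4-cyanophenyl member's backwards add up to an exchange, whose energy is the 4-bromophenyl member's reaction energy less the 4-cyanophenyl member's. On going from B3LYP-D3(BJ)/def2-SVP to B3LYP-D3(BJ)/def2-TZVP the reaction energy of the 4-cyanophenyl member shifts by -1.5 kcal/mol, the one of the 4-bromophenyl member by -1.5 kcal/mol: the difference stays at +1.1 kcal/mol, the same to the tenth. In this class, where 244 pairs of 171 reactions are counted, this change of level shifts a reaction energy by 1.7 kcal/mol and the difference within a pair by 0.2 kcal/mol, median sizes; in eight pairs out of ten the difference changes by at most 0.6 kcal/mol; 119 pairs can be ranked at B3LYP-D3(BJ)/def2-SVP, and at B3LYP-D3(BJ)/def2-TZVP the ranking is unchanged in 104, reversed in none and lost, as too close, in 15; this pair is part of that count. For one more pair from the class, carry the difference at B3LYP-D3(BJ)/def2-SVP over unchanged; eight times out of ten the difference at B3LYP-D3(BJ)/def2-TZVP lies within 0.6 kcal/mol of that; the ranking is kept in 104 of 119 ranked pairs; the 0.2 kcal/mol of a difference compares with 1.7 kcal/mol for a reaction energy on its own: at least double; the 0.6 kcal/mol reflects how the differences scatter, not how accurate either level is. The rule holds exactly here: the difference is the same to the tenth at both settings; and the 4-cyanophenyl member keeps the lower reaction energy from B3LYP-D3(BJ)/def2-SVP to B3LYP-D3(BJ)/def2-TZVP.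

How often such an estimate holds was counted on some computed cases of the class; for further cases it may hold less often.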